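Start with the groups at the reacting atoms, and keep the whole step in front of you: `COc1ccc([C:6]#[N+:7][CH2-:1])cc1.CC(=O)[C:3]#[CH:5]>>COc1ccc([C:6]2=[N:7][CH2:1][CH:5]=[C:3]2C(C)=O)cc1`. As drawn, from left to right, this step is a 1,3-dipolar cycloaddition of a nitrile ylide to an alkyne. What sits on C6? A para-methoxyphenyl ring. And at the other end of the ylide? C1 is a methylene end with two hydrogens, and it bears the formal negative charge, while N7, the central atom of the ylide, bears the formal positive charge. Now turn to the alkyne, a small ketone with its triple bond at the end of the chain. C3 carries the acetyl group, and C5 is the terminal carbon, with one hydrogen on it. Which bonds are new on the product side? There are two. C6-C3 forms, joining the aryl-bearing end of the ylide to the acetyl-bearing carbon of the alkyne. C1-C5 forms, joining the methylene end to the alkyne carbon with the hydrogen. Does any bond break outright? None does. C3-C5, a triple bond in the alkyne, is a double bond in the product, and the carbon-nitrogen triple bond of the ylide is a double bond there as well. What do you have on the right-hand side? One molecule, `COc1ccc(C2=NCC=C2C(C)=O)cc1`, with a five-membered ring of four carbons and one nitrogen, and with no formal charge on any atom. Everything here is at B3LYP-D3(BJ)/def2-SVP in the gas phase, the geometries and harmonic frequencies too; each reaction energy is the difference between the separate, relaxed molecules of the two sides: what the product side has, less what the reactant side has; the class is one in which two molecules become one. This step has an electronic reaction energy of -92.2 kcal/mol; with zero-point energy it stands at -86.7 kcal/mol: a correction of +5.5 kcal/mol. Every vibration keeps some energy even at absolute zero, its zero-point energy; two molecules end as one, so free motion has turned into further vibrations, and the product side holds more zero-point energy. Over all 22,029 computed steps in which two molecules become one, whatever their class, none larger than 28 non-hydrogen atoms, the median correction is +4.5 kcal/mol, four in five from +3.4 kcal/mol to +5.6 kcal/mol; without a class to go by, the estimate is the electronic reaction energy plus 4.5 kcal/mol, give or take 1.1 kcal/mol. That count is mostly of cycloadditions, though, and a whole class of any kind can lie outside its margin. In this one class 296 steps are counted: median correction +5.7 kcal/mol, four fifths of them between +5.4 kcal/mol and +6.4 kcal/mol; this step's own correction lies inside that range. To estimate the reaction energy with zero-point energy of a further step of this class, add 5.7 kcal/mol to its electronic reaction energy and allow 0.7 kcal/mol, that range's farthest reach from its median; what the margin covers is the correction's spread, not the error of a reaction energy. For this step the count of molecules alone leads to -87.7 kcal/mol, the calculation to -86.7 kcal/mol: a gap of 1.0 kcal/mol, inside the count's margin of 1.1 kcal/mol. The class's rule on this step: -92.2 kcal/mol plus 5.7 kcal/mol gives -86.5 kcal/mol, 0.2 kcal/mol from the computed -86.7 kcal/mol, inside the class's margin of 0.7 kcal/mol; of the two the class's rule lands nearer.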